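Let us put the two reactants side by side and read what sits where. The amino member is `C=[C:9](N)[N:1](C)[C:4](O)=[O:3]`, the hydrogen member `C=[CH:9][N:1](C)[C:4](O)=[O:3]`. In both, N1 carries a methyl group, the vinyl carbon C9 and the carboxyl carbon C4, and C4 carries a hydroxyl group and the carbonyl oxygen O3. The products are `C=[C:9](N)[O:3]/[C:4](O)=[N:1]/C` and `C=[CH:9][O:3]/[C:4](O)=[N:1]/C`. Comparing the drawings, N1-C9 breaks and C9-O3 forms, N1-C4 rises to a double bond, and C4-O3 drops to a single bond. The reacting atoms N1, C4, O3 and C9 make a ring of four atoms at the transition state. The one thing we change is the group on C9, an amino group in place of a hydrogen. It stands directly on the atom that gives up one bond and takes on another.

What would one say from the structures alone? The forecaster pictured C9 at the saddle point as bridging N1 and O3 at once, and it reasoned that such a carbon should carry positive character. In the hydrogen member, the forecaster thought, the vinyl fragment would have to bear that character alone. In the amino member the lone pair of the amino nitrogen was expected to feed into C9. The forecaster reasoned that the amino group would also stabilise the reactant somewhat, but it judged that the transition state should profit more. It therefore expected the amino member to have the clearly lower barrier.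

Before any energy goes on the board, the convention: unless something else is named, an energy here is an electronic energy at B3LYP-D3/TZVP in the gas phase, and a barrier is counted from the reactant as the data set optimised it on its own. The energies are the RGD1 data set's own, at B3LYP-D3/TZVP; the set assigned each saddle point to its reaction with a trained classifier and reports no path followed from any of them at a DFT level; bond orders and charges are ours, at B3LYP-D3(BJ)/def2-SVP on the data set's geometries. On which member it is: the blind forecast that the amino member would have the lower barrier holds: the barrier in electronic energy at B3LYP-D3/TZVP in the gas phase (above the reactant as the data set optimised it on its own) for the amino member, 63.4 kcal/mol, is lower than that for the hydrogen member, 73.1 kcal/mol. As for the size of the gap, the blind forecast of 7.0 kcal/mol for the gap by which the amino member would lie below the other, both barriers taken in electronic energy at B3LYP-D3/TZVP in the gas phase (above the reactant as the data set optimised it on its own), came out 2.7 kcal/mol too small. The computed difference itself goes underneath: the barrier in electronic energy at B3LYP-D3/TZVP in the gas phase (above the reactant as the data set optimised it on its own) of the amino member lies 9.7 kcal/mol below that of the hydrogen member.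

Now we look at each saddle point, and for that we need a yardstick: the bond orders are of Wiberg's kind, in the IAO basis, at B3LYP-D3(BJ)/def2-SVP on the data set's geometries. The amino group stands on C9, and the bond we ask about next is N1-C9. Here the share of its change in bond order that N1-C9 has made at the transition state of the amino member, 65%, is larger than that at the transition state of the hydrogen member, 58%. Then the new bond to oxygen, where the share of its change in bond order that C9-O3 has made at the transition state of the hydrogen member, 52%, is larger than that at the transition state of the amino member, 32%. Within the amino member, at the transition state of the amino member, C9-O3 is less advanced than N1-C9. On how evenly the two bonds change, the synchronicity at the transition state of the hydrogen member, 0.95, is larger than that at the transition state of the amino member, 0.65. Averaged over both bonds, the mean share of their change in bond order that the two forming and breaking bonds have made at the transition state of the hydrogen member, 55%, is larger than that at the transition state of the amino member, 48%, and the transition state is central in both members. For the product side of the step, the reaction energy in electronic energy at B3LYP-D3/TZVP in the gas phase (between the molecules of the two sides, each as the data set optimised it on its own) for the amino member, 24.9 kcal/mol, is lower than that for the hydrogen member, 29.2 kcal/mol.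

How does the share of C9-O3 at the transition state go with the barrier in this pair? In this pair the lower barrier in electronic energy at B3LYP-D3/TZVP in the gas phase goes with the smaller share of its change in bond order that C9-O3 has made at the transition state.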